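Let us read the drawing before anything else. The amine `CC1(C)C[CH2:7][CH:6]1[NH2:8]` is a four-membered carbon ring. C6 carries the amino group, whose nitrogen N8 bears H8. On one side C6 is bonded to the ring methylene C7, on the other to the ring carbon that holds two methyl groups. The partner is ethylene, `[CH2:2]=[CH2:5]`, two methylene ends, C2 and C5, and nothing on them. The product `[H]/[N:8]=[CH:6]/C(C)(C)C[CH2:7][CH2:5][CH3:2]` is an open chain with an imine at one terminus and a butyl tail hanging from the carbon with the two methyl groups.

Setting reactant and product side by side, we can read off what has to change. C2-H8 forms and C7-C5 forms. N8-H8 breaks and C7-C6 breaks, which opens the ring. Beside these, C6-N8 rises to a double bond and C5-C2 drops to a single bond. Going round, H8, N8, C6, C7, C5 and C2 make a ring of six reacting atoms at the saddle point.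

What would one say from the drawing alone? A forecaster who saw only the structures reasoned that a carbon-carbon single bond must be given up inside the six-membered array, and it reasoned that this should make the step demanding. The forecaster thought the product would lie below the reactants, so it expected a saddle point that comes early in the bond changes. It expected the hydrogen transfer to be the advanced part, because the forecaster thought that N8 and C6 would have to reorganise before the ring bond gives. On the hydrogen, the forecaster pictured an N8-H8 bond stretched appreciably and a C2-H8 contact still long, and it guessed that the breaking bond would be further along than the forming one.

Now the picture at the saddle point. For the hydrogen, the calculation gives N8-H8 at 1.18 Å at the transition state and C2-H8 at 1.53 Å. On the bond to nitrogen: the forecast of 1.30 Å for N8-H8 was 0.12 Å too long, which counts as a hit. On the bond to carbon: the forecast of 1.45 Å for C2-H8 was 0.08 Å too short, which counts as a hit. For the carbon skeleton the calculation gives C7-C6 at 2.45 Å and C7-C5 at 2.29 Å.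

Lengths of different kinds of bond are awkward to set against each other, and bond orders serve us here; charges are IAO charges and bond orders are Wiberg bond orders in the IAO basis, at B3LYP-D3(BJ)/def2-SVP on the data set's geometries. On the two breaking bonds, the bond order of N8-H8 at the transition state, 0.59, is larger than that of C7-C6, 0.32. As shares of the change, C7-C6 stands at 67% of its change in bond order at the transition state, and N8-H8 stands at 37% of its change in bond order. The calculation says it outright: at the transition state, C7-C6 is further along than N8-H8. For the two forming bonds, C7-C5 stands at 47% of its change in bond order at the transition state, and C2-H8 stands at 32% of its change in bond order. So the forecaster's guess that the hydrogen transfer would be the advanced part did not hold. On the two bonds to H8: the blind forecast that N8-H8 would be further along than C2-H8 at the transition state stays open: the calculation does not settle it. Where does the whole picture stand between the two sides? By the calculation, the four forming and breaking bonds have made 46% of their change in bond order on average at the transition state, and the transition state is central.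

How high is it? A word on bookkeeping: energies are given in electronic energy at B3LYP-D3/TZVP in the gas phase, unless something else is named, and a barrier is counted from the separate reactants, each as the data set optimised it on its own. The RGD1 data set gives the energies, at B3LYP-D3/TZVP; ours, on the set's geometries, are the bond orders and charges, at B3LYP-D3(BJ)/def2-SVP; the set assigned the saddle point to this reaction with a trained classifier, and it reports no path followed from it at a DFT level. The calculation gives a barrier of 66.5 kcal/mol in electronic energy at B3LYP-D3/TZVP in the gas phase (above the separate reactants, each as the data set optimised it on its own). On that height: the blind forecast of 50.0 kcal/mol for the barrier in electronic energy at B3LYP-D3/TZVP in the gas phase (above the separate reactants, each as the data set optimised it on its own) was 16.5 kcal/mol too low. Comparing the two sides, the calculation gives a -31.5 kcal/mol reaction energy in electronic energy at B3LYP-D3/TZVP in the gas phase (between the molecules of the two sides, each as the data set optimised it on its own). For the way back, from the open-chain imine to ring and ethylene, the calculation gives a 98.0 kcal/mol reverse barrier in electronic energy at B3LYP-D3/TZVP in the gas phase (above the product as the data set optimised it on its own). A second calculation, at the more reliable ωB97M-V/def2-TZVP//B3LYP-D3(BJ)/def2-SVP and with each molecule at its lowest located minimum, gives this step a forward barrier of 74.5 kcal/mol.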